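In `COC(=O)[N-:6][N+:8](C)=[CH2:5].CS[C:7]#[C:9]C>>COC(=O)[N:6]1[N:8](C)[CH2:5][C:7](SC)=[C:9]1C`, the bonds to be made are C5-C7 and N6-C9, while C5-N8 drops to a single bond and C7-C9 drops to a double bond. The step drawn here, read from left to right, is a 1,3-dipolar cycloaddition of an azomethine imine to an alkyne. The azomethine imine `[CH2:5]=[N+:8](C)[N-:6]C(=O)OC` is neutral overall but is drawn with two formal charges, the negative one on N6 and the positive one on N8. N6 carries a methoxycarbonyl group, N8 carries a methyl group, and C5, doubly bonded to N8, is a methylene end with two hydrogens. The alkyne `C[C:9]#[C:7]SC` has two different ends: C7, the carbon that takes up C5, carries a methylthio group through its sulfur atom, and C9, the carbon that takes up N6, carries a methyl group. The product `COC(=O)[N:6]1[C:9](C)=[C:7](SC)[CH2:5][N:8]1C` is a single neutral molecule built on a five-membered ring. On this side the formal charges of N6 and N8 are gone, each of these nitrogens has three single bonds, and C5 is a ring methylene between N8 and C7. All energies are electronic energies in the gas phase; only the level of the energy changes: the geometries are those of B3LYP-D3(BJ)/def2-SVP; a reaction energy is the difference between the separate, relaxed molecules of the two sides. From B3LYP-D3(BJ)/def2-SVP to ωB97M-V/def2-TZVP this step's reaction energy goes from -68.4 kcal/mol to -67.3 kcal/mol: a shift of +1.1 kcal/mol. Within the class, over 137 counted steps, the median shift is +1.7 kcal/mol, with eight of ten between +0.7 kcal/mol and +2.8 kcal/mol; this step, one of those counted, lies inside that span. For a further step in this class, add 1.7 kcal/mol to the value at B3LYP-D3(BJ)/def2-SVP, and the result estimates its reaction energy at ωB97M-V/def2-TZVP; the margin is 1.1 kcal/mol, that span's farthest reach from its median; the margin is on the shift between the two levels alone, not on how accurate either level is. Worked on this step, -68.4 kcal/mol plus 1.7 kcal/mol makes -66.7 kcal/mol, against -67.3 kcal/mol at ωB97M-V/def2-TZVP, 0.6 kcal/mol away, inside the margin.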